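Bonds to make and bonds to change, by atom label, start from this drawing: `N#CC[N:9]=[N+:6]=[N-:8].CC(=O)O[CH:2]=[C:5](C)C>>CC(=O)O[C@@H:2]1[N:8]=[N:6][N:9](CC#N)[C:5]1(C)C`. The step drawn here, read from left to right, is a 1,3-dipolar cycloaddition of an azide to an alkene.

N9-C5 forms and N8-C2 forms; those are the two new bonds. Nothing breaks outright. N9-N6 drops to a single bond, and C5-C2 drops to a single bond. N6-N8 is drawn as a double bond on both sides of the arrow, so the drawing gives it no change to note.

The azide `N#CC[N:9]=[N+:6]=[N-:8]` is a chain of three nitrogens: N9, N6, N8. N9 carries a methylene, and that methylene carries the cyano group. N6, in the middle, bears the formal plus charge. N8, at the free end, bears the formal minus charge and has N6 as its one neighbour.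

The alkene `CC(=O)O[CH:2]=[C:5](C)C` has its double bond between C2 and C5, and the two ends differ. C2 bears one hydrogen and the single-bonded oxygen of the ester group. C5 bears two methyl groups and no hydrogen. As drawn, N9, the nitrogen with the substituent, goes onto C5, and N8, the bare end, goes onto C2, the carbon with the oxygen.

What is new in the product `CC(=O)O[C@@H:2]1[N:8]=[N:6][N:9](CC#N)[C:5]1(C)C` is a five-membered ring of C2, N8, N6, N9 and C5, with the formal charges gone. C2 is now a stereocentre, bearing hydrogen, the ester oxygen, N8 and C5, and the drawing gives it one configuration. C5 now bears N9, C2 and its two methyl groups.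

On geometries from B3LYP-D3(BJ)/def2-SVP throughout: electronic energies in the gas phase, with barriers from the separated molecules. At B3LYP/def2-SVP this step's barrier is 22.6 kcal/mol, at B3LYP-D3(BJ)/def2-SVP 13.7 kcal/mol: a move by -8.9 kcal/mol. For that change the class's median is -7.8 kcal/mol over 443 steps computed alike; eight of ten lie between -9.4 kcal/mol and -6.3 kcal/mol; this step lies inside that span. The barrier at B3LYP/def2-SVP with the class's median added came within 1.6 kcal/mol of the barrier at B3LYP-D3(BJ)/def2-SVP in eight of ten or more of these steps: allow for as much on a next step of the class. This step's own sum, 14.8 kcal/mol, misses its barrier at B3LYP-D3(BJ)/def2-SVP by 1.1 kcal/mol: within the allowance.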